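`C[N+:8](=[CH2:1])[CH2-:2].C1COC(C[C:6]#[CH:3])O1`

Neither group in this pair sits on a reacting atom. Both reactions start from `[CH2:1]=[N+:8]([CH2-:2])C`, whose two carbon ends, C1 and C2, carry hydrogens and whose central N8 carries a methyl group. The alkyne partner has a bare hydrogen on C3 and a methylene group on C6. The variable group hangs on that methylene, one atom removed from C6. In one member that group is 1,3-dioxolan-2-yl, and the reaction is drawn as `C[N+:8](=[CH2:1])[CH2-:2].C1COC(C[C:6]#[CH:3])O1>>C[N:8]1[CH2:1][CH:3]=[C:6](CC2OCCO2)[CH2:2]1`. In the other it is pentafluorophenyl, drawn as `C[N+:8](=[CH2:1])[CH2-:2].Fc1c(F)c(F)c(C[C:6]#[CH:3])c(F)c1F>>C[N:8]1[CH2:1][CH:3]=[C:6](Cc2c(F)c(F)c(F)c(F)c2F)[CH2:2]1`.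

What has to happen can be read from the drawing. C1-C3 forms and C2-C6 forms, so a ring of five atoms closes through N8. C1-N8 drops to a single bond. The carbons C3 and C6, triple-bonded in the alkyne, are double-bonded in the product. The variable group stays untouched, out on its methylene.

What should a group this remote do to the barrier? The forecaster reasoned that the ylide would be the electron-rich partner and the alkyne the electron-poor one. It expected the barrier to fall as the alkyne became more electron-deficient. Five fluorines should pull on the alkyne through the ring and the methylene, and the acetal carbon should pull less strongly. The forecaster also pictured the flat fluorinated ring folding over the forming ring, a contact that should add stabilisation. It expected the pentafluorophenyl member to have the lower barrier, and it guessed a figure for the gap.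

Unless something else is named, an energy here is an electronic energy at ωB97M-V/def2-TZVP on geometries from B3LYP-D3(BJ)/def2-SVP in the gas phase and a barrier is counted from the separated molecules. On the order of the two members, the blind forecast that the pentafluorophenyl member would have the lower barrier holds: the barrier in electronic energy above the separated molecules at ωB97M-V/def2-TZVP//B3LYP-D3(BJ)/def2-SVP in the gas phase for the pentafluorophenyl member, -1.6 kcal/mol, is lower than that for the 1,3-dioxolan-2-yl member, 0.7 kcal/mol. The blind forecast of 1.5 kcal/mol for the gap by which the pentafluorophenyl member would lie below the other, both barriers taken in electronic energy above the separated molecules at ωB97M-V/def2-TZVP//B3LYP-D3(BJ)/def2-SVP in the gas phase, came out 0.8 kcal/mol too small, which counts as a hit. In the calculation, the barrier in electronic energy above the separated molecules at ωB97M-V/def2-TZVP//B3LYP-D3(BJ)/def2-SVP in the gas phase of the 1,3-dioxolan-2-yl member lies 2.3 kcal/mol above that of the pentafluorophenyl member.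

Next come the transition states, one bond at a time. The group hangs on the methylene at C6. The bond to ask about is C2-C6, and then C1-C3 at the hydrogen-bearing end of the alkyne. Bond orders are Wiberg bond orders in the IAO basis, at B3LYP-D3(BJ)/def2-SVP. At the transition state of the 1,3-dioxolan-2-yl member, C1-C3 and C2-C6 are about equally far along. At the transition state of the pentafluorophenyl member, C1-C3 and C2-C6 are about equally far along.

Where on the path do the two saddle points lie? The transition state is early in both members. The two members are about the same in the mean share of their change in bond order that the two forming bonds have made, the share of its change in bond order that C1-C3 has made, the share of its change in bond order that C2-C6 has made and the synchronicity, all at the transition state.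

Where does each step end? Once the ring has closed, the 1,3-dioxolan-2-yl member comes to a reaction energy of -88.4 kcal/mol in electronic energy between the separate, relaxed molecules of the two sides at ωB97M-V/def2-TZVP//B3LYP-D3(BJ)/def2-SVP in the gas phase for the 1,3-dioxolan-2-yl member. The pentafluorophenyl member comes to a reaction energy of -89.4 kcal/mol in electronic energy between the separate, relaxed molecules of the two sides at ωB97M-V/def2-TZVP//B3LYP-D3(BJ)/def2-SVP in the gas phase for the pentafluorophenyl member.

One question remains: how does the pair look with the method that supplied the geometries? The barrier in electronic energy above the separated molecules at B3LYP-D3(BJ)/def2-SVP in the gas phase for the 1,3-dioxolan-2-yl member, -1.4 kcal/mol, is higher than that for the pentafluorophenyl member, -3.9 kcal/mol.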